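The forecaster could see two drawn molecules, the atoms that react and the bonds that change. No energy, no distance and no bond order of the calculation was at hand. As for the names, partner A is `[O-:9][N+:2]#[C:8]Br`, which bears N2, C8 and O9, and partner B is `CC(=O)C1=CC(=O)[CH:3]=[CH:6]C1=O`, which bears C3 and C6.

What do the structures alone say? In partner A the bromine sits on C8, C8 is drawn with a triple bond to N2, and N2 carries O9. In partner B the double bond C3-C6 lies in a six-membered ring between two ring carbonyl groups, and an acetyl group stands on the other side of that ring. C8-C3 forms and O9-C6 forms, so a five-membered ring is closed onto the six-membered one. The product is `CC(=O)C1=CC(=O)[C@@H]2C(Br)=NO[C@@H]2C1=O`.

How high should the barrier be? The forecaster reasoned that two flanking carbonyl groups would make the double bond of partner B strongly electron-poor. It thought that the filled frontier orbital of partner A would interact with the empty one of partner B, and that this pairing should react readily. The bromine was thought to take away slightly from that readiness. A low barrier was expected.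

Where on the path should the saddle point lie? The forecaster argued that trading two pi bonds for two sigma bonds would release much energy. It inferred that the transition state should therefore come early.

How long should the two new bonds be there? The forecaster mistakenly assumed that the carbon end of partner A would carry the larger orbital coefficient and the nucleophilic character; in a nitrile oxide the oxygen is the nucleophilic end, with the larger coefficient in the filled frontier orbital. It judged that the two carbons of the double bond would differ little electronically. The carbon-carbon contact was expected to be the shorter one and the oxygen-carbon contact the longer one.

Now to the geometry of the optimised saddle point, where the reacting atoms form a ring of five atoms. It has a C8-C3 distance of 2.21 Å at the transition state. The forecast of 2.15 Å for C8-C3 came out 0.06 Å too short, which counts as a hit.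

The other contact comes next. The same structure shows an O9-C6 distance of 2.31 Å. On this second distance, the forecast of 2.35 Å for O9-C6 came out 0.04 Å too long, which counts as a hit.

How far have the bonds changed at that point? A word on the measures: the charges are IAO charges and the bond orders are of Wiberg's kind, in the IAO basis, at B3LYP-D3(BJ)/def2-SVP. By these measures C8-C3 has covered 29% of the way to its product bond order at the transition state, and O9-C6 has covered 23% of the way to its product bond order. On average the two forming bonds stand at 26% of their change in bond order. In the motion across the saddle point, C8-C3 makes up 67% of the stretching of the two forming bonds in the imaginary mode. Along the whole way the path runs in one stage. As to the position of the saddle point, the blind forecast that the transition state would be early holds: the saddle point is early.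

What remains is the energy. For everything that follows, the level is PBE0-D3(BJ)/def2-TZVP//B3LYP-D3(BJ)/def2-SVP in the gas phase and the energies are given in enthalpy, unless something else is named; a barrier is counted from the separated molecules. Between the two sides the calculation finds a -43.5 kcal/mol reaction energy in enthalpy between the separate, relaxed molecules of the two sides at PBE0-D3(BJ)/def2-TZVP//B3LYP-D3(BJ)/def2-SVP in the gas phase. The climb to the saddle point comes out as a barrier of 3.6 kcal/mol in enthalpy above the separated molecules at PBE0-D3(BJ)/def2-TZVP//B3LYP-D3(BJ)/def2-SVP in the gas phase. The blind forecast of 10.0 kcal/mol for the barrier in enthalpy above the separated molecules at PBE0-D3(BJ)/def2-TZVP//B3LYP-D3(BJ)/def2-SVP in the gas phase came out 6.4 kcal/mol too high.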